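Note to self: start at the reactant end of the path, where every bond still stands as drawn on the left, before any of them has started to change. The step as drawn: `C1C[C:5](=[O+:1][O-:6])C1.C[OH:4]>>C[O:4][C:5]1([O:1][OH:6])CCC1`. As drawn, from left to right, this step is a gas-phase addition of the O-H bond of a single water or alcohol molecule across a carbonyl oxide.

Left side, one molecule at a time. The carbonyl oxide is `[O-:6][O+:1]=[C:5]1CCC1`, the oxide of cyclobutanone. Its skeleton is a four-membered ring of carbons, three of them methylene groups. C5 is the ring carbon that carries the oxide: it is drawn with a double bond to O1, and O1 in turn carries O6. Formal charges as drawn: plus on O1, minus on O6. O6 is the terminal atom of the chain, bonded to O1 alone, with no hydrogen on it. C5 bears no hydrogen either. Its other two bonds go to ring methylene groups, one on each side, and these are the groups next to the reacting carbon.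

The alcohol is `C[OH:4]`, methanol. O4 has two bonds, one to a methyl group and one to H4.

Now the bond bookkeeping. Two bonds form and one breaks. C5-O4 forms, joining the alcohol oxygen to the ring carbon. O6-H4 forms, giving the terminal oxygen a hydrogen. O4-H4 breaks, which takes the hydroxyl hydrogen off the alcohol. So H4 passes from one oxygen to another, from O4 to O6. In the same step C5-O1 drops to a single bond, and both formal charges are gone on the right.

Right side: `C[O:4][C:5]1([O:1][OH:6])CCC1`, one molecule made from two. C5 now has four single bonds: two to the ring methylene groups, one to O4 and one to O1. O4 still carries its methyl group, so it is now a methoxy group on C5. O1, O6 and H4 make up a hydroperoxy group on that same carbon. One ring carbon therefore bears both oxygen groups. The four-membered ring is drawn alike on both sides.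

Two questions remain for the calculation: how high does the saddle point stand, and how far have the bonds come there?

Counted from the complex of the two partners, the energies are electronic, at B3LYP-D3(BJ)/def2-SVP in the gas phase; how far a bond has come is measured by the share made of its change in Wiberg bond order from end to end of the path. 4.9 kcal/mol up to the saddle point, -34.4 kcal/mol from end to end of the path. The saddle point has C5-O4 at 2.03 Å (bond order 0.31), O6-H4 at 1.44 Å (bond order 0.29) and O4-H4 at 1.08 Å (bond order 0.59). There the three forming and breaking bonds have come 25% of their way on the mean; in its class, 79 steps computed alike, the median is 27% and eight of ten lie between 20% and 32%: this step lies inside that span. Cut in two at their median reaction energy, -31.0 kcal/mol, these steps part so: the more downhill half has its saddle points at a median of 23%, the other half at 29%: in this class the bonds have come less far at the saddle points of the more downhill steps; this step is of the more downhill half. Three classes computed alike, in the order of their median reaction energies, each with that median and with the median of how far the bonds have come at its saddle points: 40 steps of the kind an addition of a singlet carbene to an alkene (cyclopropanation): -47.4 kcal/mol, 34%; this step's own class, 79 steps: -31.0 kcal/mol, 27%; 213 steps of the kind a 1,5-shift of an acyl group between the two oxygens of an enol ester of a 1,3-dicarbonyl compound: +0.2 kcal/mol, 50%. Within 7 points of the median of this step's class: there lie eight of ten or more of its steps, and so much a next step of the class has to allow for; less far the more downhill that next step is.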